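In `O=C(C(F)(F)F)/[CH:7]=[CH:2]/[CH2:6][O:5][CH:3]=[CH2:8]>>O=C(C(F)(F)F)[C@H:7]([CH2:8][CH:3]=[O:5])[CH:2]=[CH2:6]`, C8-C7 has to form and O5-C6 has to break. These are the two bonds that appear or vanish outright. The other four bonds that change keep their atoms and differ in order alone.

Where do these atoms stand in the reactant? The ether oxygen O5 carries two carbon arms. On one side is a vinyl group, C3 with its terminal methylene C8, and C8-C3 is drawn double. On the other side is the methylene carbon C6, joined to C2, and C2-C7 is drawn double. C7 bears the carbonyl carbon of the trifluoromethyl ketone. Counting along the chain from C8 through C3, O5, C6 and C2 to C7 gives six atoms, so the new bond joins the two ends of that chain.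

What becomes of the bonds in between? O5 keeps C3 alone, and C3-O5 rises to a double bond: the ether oxygen has become an aldehyde oxygen. C8-C3 drops to a single bond. At the other end, C6-C2 rises to a double bond, and C6 and C2 now form a terminal vinyl group. C2-C7 drops to a single bond.

What does the product look like at C7? This carbon carries a hydrogen, the ketone carbonyl, the new vinyl group and C8, the methylene that leads to the aldehyde. It is drawn as a stereocentre. The trifluoromethyl ketone itself stands outside the list of changing bonds, and no atom enters or leaves: reactant and product are isomers.

What shape does the passage take? At the transition state the reacting atoms form a ring of six atoms, and in the optimised structure that ring is a boat, with the ketone carbonyl s-cis to the reacting C2-C7 double bond.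

How high is this saddle point?

Each number in a solvent rests on single points at the gas-phase geometries, in electronic energy at B3LYP-D3(BJ)/def2-SVP, and is set against the gas phase; the barrier is counted from the minimum at the reactant end of the path; up to 0.5 kcal/mol counts as about the same. The calculation finds a barrier of 30.5 kcal/mol in the gas phase for this reorganisation of the chain.

Acetonitrile lowers the barrier by 0.5 kcal/mol in the conductor-like model and lowers it by 0.4 kcal/mol in SMD: both count as about the same as in the gas phase.

Toluene lowers the barrier by 0.3 kcal/mol in the conductor-like model and lowers it by 0.4 kcal/mol in SMD: both count as about the same as in the gas phase.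

Between the two solvents in the conductor-like model the barrier differs by 0.2 kcal/mol, which counts as about the same.

By charge is meant the IAO charge.

The labelled atoms are C8, C3, O5, C6, C2 and C7 of the chain as drawn, and at them C8-C7 forms, O5-C6 breaks, C3-O5 and C6-C2 rise to double bonds, and C8-C3 and C2-C7 drop to single bonds.

At the transition state the labelled atoms bear 0.17 e more charge, signs aside, than at the reactant end of the path. Of every 100 steps computed alike whose labelled atoms bear over 0.10 e more charge, signs aside, at the transition state, acetonitrile in the conductor-like model lowers the barrier in 64, leaves it about the same in 20 and raises it in 16: this step is one of the 20 with about the same barrier; in SMD acetonitrile leaves this step's barrier about the same.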